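Student: What happens to these two molecules as they react, and how high is the barrier on the way?

Tutor: Let us start at the reactant end of the path, with the structures as drawn: `CCOc1cccc([C:7]#[N+:9][S-:5])c1.Cl[C:6]#[CH:4]>>CCOc1cccc(-[c:7]2[n:9][s:5][cH:4][c:6]2Cl)c1`. Take the left-hand molecule atom by atom. A benzene ring carries an ethoxy group and, in the meta position, the carbon C7. C7 is joined by a triple bond to N9, and N9 is joined to S5. N9 bears the formal positive charge, S5 the formal negative one. In the second molecule, C6 bears a chlorine atom, C4 bears a hydrogen atom, and a triple bond joins these two carbons.

As drawn, from left to right, this step is a 1,3-dipolar cycloaddition of a nitrile sulfide to an alkyne.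

Now compare the two sides of the arrow. C7-C6 is a new bond, and S5-C4 is a new bond. The chain of C7, N9 and S5 is tied to the pair C6 and C4 at both of its ends, so a ring closes. The product holds a five-membered ring with nitrogen and sulfur next to each other. Every atom of both molecules is still there in the product.

For the energies, the level is B3LYP-D3(BJ)/def2-SVP in the gas phase and the energies are given in electronic energy, unless something else is named; a barrier is counted from the complex of the two partners. By bond order is meant the Wiberg bond order in the IAO basis.

Now we set off along the path. Where does the transition state lie? The transition state lies at 23% of the stretch of the path in which the bonds change. Look there at the pair C7 and C6 and at the pair S5 and C4. What separates each pair at that point? At 23% of the stretch of the path in which the bonds change the electronic energy at B3LYP-D3(BJ)/def2-SVP in the gas phase is 15.7 kcal/mol above the complex of the two partners, with C7-C6 at 2.38 Å (bond order 0.21), S5-C4 at 2.66 Å (0.26). How far have the bond changes come there? Judged by how far the bond changes have come, the transition state is early. And how high is that saddle point? The calculation gives a barrier of 15.7 kcal/mol in electronic energy above the complex of the two partners at B3LYP-D3(BJ)/def2-SVP in the gas phase. Beside it stands a barrier of 18.3 kcal/mol in electronic energy above the complex of the two partners at ωB97M-V/def2-TZVP//B3LYP-D3(BJ)/def2-SVP in the gas phase. The path runs in one stage.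

Walk on past the transition state and take up C7-C6 and S5-C4 again. What lengths and bond orders do these two bonds have at our next stop? At 73% of the stretch of the path in which the bonds change the electronic energy at B3LYP-D3(BJ)/def2-SVP in the gas phase is 34.1 kcal/mol below the complex of the two partners, with C7-C6 at 1.61 Å (bond order 1.00), S5-C4 at 2.22 Å (0.90). The point at 73% of that stretch is not the path's end: its energy stands 41.6 kcal/mol above the minimum at the product end of the path. The step has a reaction energy in electronic energy between the minima at the two ends of the path at B3LYP-D3(BJ)/def2-SVP in the gas phase that comes to -75.7 kcal/mol. With the geometries unchanged, a better level, ωB97M-V/def2-TZVP, gives this step a reaction energy of -83.9 kcal/mol.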